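One bond has to be made in `CN(C)C(=O)c1ccc[c:8]([N:2]=[N+:3]=[N-:1])[n:5]1>>CN(C)C(=O)c1ccc[c:8]2[n:2][n:3][n:1][n:5]12`: N5-N1 forms, and no bond has to be broken. C8-N2 gains double-bond character on the way to the product, N2-N3 drops from a double bond to a formally single one, and N3-N1 also belongs among the bonds that change, although the drawn structures leave its change unmarked. The starting molecule is a pyridine ring with a group on each of the two carbons that flank the ring nitrogen N5. One of these groups is the dimethylamide group, joined to the ring through its carbonyl carbon. The other, on C8, is the azide group, a chain of three nitrogens joined to the ring through N2, with N3 in the middle and N1 at the open end. As drawn, N3 bears a formal positive charge and N1 a formal negative one. C8 is bonded directly to N5, so a bond from N1 to N5 closes a ring of five atoms: C8, N2, N3, N1 and N5. This new ring holds four nitrogens and one carbon, and it shares C8 and N5 with the six-membered ring of the pyridine. N5 thus ends up with three ring bonds: to C8, to N1 and to the ring carbon that carries the dimethylamide group. That group stands on the same carbon in both structures, and none of its bonds appears among those that change. The product as drawn carries no formal charges. Nothing enters and nothing leaves: reactant and product have the same atoms, and the step is the ring closure of a single molecule.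

No structure was relaxed in a solvent: each number there rests on single points at the gas-phase geometries and is set against the gas phase; energies are electronic, at B3LYP-D3(BJ)/def2-SVP, the barrier counted from the minimum at the reactant end of the path; 0.5 kcal/mol or less counts as about the same. The calculation finds a barrier of 21.1 kcal/mol in the gas phase. In acetonitrile the conductor-like model lowers the barrier by 1.5 kcal/mol and SMD lowers it by 2.4 kcal/mol. In toluene the conductor-like model lowers the barrier by 0.8 kcal/mol and SMD lowers it by 1.4 kcal/mol. Of the two solvents in the conductor-like model, acetonitrile gives the lower barrier, by 0.7 kcal/mol. Charges are IAO charges. The labelled atoms are the azide nitrogens N2, N3 and N1, the ring nitrogen N5 and the ring carbon C8, and the bonds that change at them are N5-N1, C8-N2, N2-N3 and N3-N1. At the transition state the labelled atoms bear 0.37 e less charge, signs aside, than at the reactant end of the path. In every 100 of the 7,221 steps computed alike whose labelled atoms bear over 0.10 e less charge, signs aside, at the transition state, acetonitrile in the conductor-like model lowers the barrier in 31, raises it in 32 and leaves it about the same in 37: this step belongs to the 31 with the lower barrier; in SMD acetonitrile lowers this step's barrier.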